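Take this reaction on the board: `COC(=O)[C:6]#[N+:4][N-:3]C.Br[C:2]#[CH:8]>>COC(=O)[c:6]1[n:4][n:3](C)[c:2](Br)[cH:8]1`. What sits on the reacting atoms? In the first partner, C6 carries a methyl ester group, and a triple bond joins it to N4, which bears a formal plus charge. N4 is joined by a single bond to N3, which bears the formal minus charge and a methyl group. So you have a chain of three atoms, C6, N4 and N3, with a group at each end and none on the nitrogen in the middle. And the second partner? It is an alkyne: C2 bears a bromine atom, C8 bears a hydrogen, and a triple bond joins them.

Now trace the atoms into the product. What is new at the ends of the chain? C6, still holding its ester group, has C8 as a neighbour, the carbon with the hydrogen. N3, still holding its methyl group, has C2 as a neighbour, the carbon with the bromine. So C6-C8 forms and N3-C2 forms, and the chain and the alkyne close into a pyrazole. Which way round have the partners met? Read the product as drawn: the bromine atom stands on the ring carbon next to the nitrogen with the methyl group, and the ester group stands on the carbon next to the other nitrogen. What has become of the triple bonds? C6-N4 and C8-C2 are now bonds of the ring, and the product is drawn with no formal charges. At the saddle point the reacting atoms form a ring of five atoms: C6, N4, N3, C2 and C8.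

No structure was relaxed in a solvent: each number there rests on single points at the gas-phase geometries and is set against the gas phase; energies are electronic, at B3LYP-D3(BJ)/def2-SVP, the barrier counted from the complex of the two partners; 0.5 kcal/mol or less counts as about the same. C6-C8 and N3-C2 are the new bonds of this step. For this step the calculation gives a barrier of 10.0 kcal/mol in the gas phase. In the conductor-like model acetonitrile raises the barrier by 0.9 kcal/mol and toluene raises it by 0.5 kcal/mol: the second counts as about the same as in the gas phase. In SMD acetonitrile raises the barrier by 1.1 kcal/mol and toluene raises it by 0.8 kcal/mol. The conductor-like model and SMD lie within 0.5 kcal/mol of each other in the barrier, for each solvent. From reactants to product the ester group stays on C6 and the bromine atom stays on C2. The charges are IAO charges. The labelled atoms are C6, N4 and N3 of the chain and C2 and C8 of the alkyne: at them C6-C8 and N3-C2 form, while C6-N4, C8-C2 and N4-N3 stay in the ring with reduced bond order. The labelled atoms bear 0.16 e less charge, whatever its sign, at the transition state than at the reactant end of the path. Take 100 steps computed alike whose labelled atoms bear over 0.10 e less charge, signs aside, at the transition state: acetonitrile in the conductor-like model lowers the barrier in 31 of them, leaves it about the same in 36 and raises it in 33; this step is among the 33 with the higher barrier; in SMD acetonitrile raises this step's barrier.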